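`C/[CH:4]=[C:6](\C(F)F)[O:5][B:2](C)C.C[CH:8]=[O:1]`

Bonds to sort out in this step: C4-C8, B2-O1 and O5-B2, all read from `C/[CH:4]=[C:6](\C(F)F)[O:5][B:2](C)C.C[CH:8]=[O:1]>>C[C@H:4]([C:6](C(F)F)=[O:5])[C@@H:8](C)[O:1][B:2](C)C`.

As drawn, from left to right, this step is an aldol addition of a boron enolate to an aldehyde over a ring of six in which boron passes from the enolate's oxygen to the aldehyde's.

Left side, two molecules. The enolate is `C/[CH:4]=[C:6](/[O:5][B:2](C)C)C(F)F`, with a double bond between C4 and C6 and with O5 on C6 carrying the boron atom B2. B2 bears two methyl groups. C4 bears one methyl group and one hydrogen, the difluoromethyl group sits on C6, and as drawn the methyl group on C4 stands across the double bond from O5. The aldehyde is `C[CH:8]=[O:1]`, acetaldehyde, with a double bond between C8 and O1 and with one methyl group and one hydrogen on C8.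

Right side, one molecule: `C[B:2](C)[O:1][C@H:8](C)[C@H:4](C)[C:6](=[O:5])C(F)F`, a ketone. Its carbonyl group is C6 and O5, with the difluoromethyl group on one side of C6 and C4 on the other. C4-C8 forms and joins the two carbon chains. B2-O1 forms, and O5-B2 breaks, which leaves the dimethylboryl group on O1. C6-O5 rises to a double bond. C4-C6 drops to a single bond, and O1-C8 drops to a single bond. C4 and C8 are both stereocentres in the product, each drawn with a defined configuration.

The two reaction energies told here are taken between the separate, relaxed molecules of the two sides, as the product side's energy less the reactant side's; the level is B3LYP-D3(BJ)/def2-SVP in the gas phase, for geometries and harmonic frequencies too; throughout this class two molecules become one. A correction of +4.1 kcal/mol leads from this step's reaction energy of -27.3 kcal/mol in electronic energy to -23.2 kcal/mol with zero-point energy. The correction is a change in zero-point energy, the energy that every vibration keeps even at absolute zero: where two molecules join, part of their translation and rotation turns into new vibrations, which add to the product side's zero-point energy. Class aside, over 22,029 computed steps in which two molecules become one, none larger than 28 non-hydrogen atoms, the middle one of the corrections is +4.5 kcal/mol; four in five stay between +3.4 kcal/mol and +5.6 kcal/mol; without a class to go by, the estimate is the electronic reaction energy plus 4.5 kcal/mol, give or take 1.1 kcal/mol. That margin comes from the classes counted, most of them cycloadditions, and holds less often outside them. Counting this class alone, 54 steps give a median correction of +4.2 kcal/mol, four in five between +3.5 kcal/mol and +4.8 kcal/mol; this step's own correction lies inside that range. To estimate the reaction energy with zero-point energy of a further step of this class, add 4.2 kcal/mol to its electronic reaction energy and allow 0.7 kcal/mol, that range's farthest reach from its median; both margins are on the correction between the two kinds of energy, neither on the level's own error. Worked on this step, the rule by the count of molecules gives -22.8 kcal/mol; computed: -23.2 kcal/mol; 0.4 kcal/mol apart, inside the count's margin of 1.1 kcal/mol. The class's rule yields -27.3 kcal/mol plus 4.2 kcal/mol, that is -23.1 kcal/mol, and leaves 0.1 kcal/mol to the computed -23.2 kcal/mol: inside the class's margin of 0.7 kcal/mol; of the two the class's rule lands nearer.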